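I start with what all eight paths share. The diene is `C/[CH:11]=[CH:10]/[CH:5]=[CH2:1]`, with a methyl group on C11 and a free methylene end at C1. The other molecule is `O=C1C=CC(=O)C(F)=C1`, a six-membered ring with two carbonyl groups, two ring double bonds and one fluorine. Every path makes two new carbon-carbon bonds, one from C1 and one from C11. In every path the reacting atoms form a ring of six atoms at the transition state. C5-C10 rises to a double bond. C1-C5 and C10-C11 each drop to a single bond, and so does the attacked ring double bond of the other molecule.

Now the fork. I see three choices. Which double bond of the ring is attacked? Labelled one way the ring reads `O=C1C=CC(=O)[CH:4]=[C:6]1F`, and C6 bears the fluorine. Labelled the other way it reads `O=C1C=C(F)C(=O)[CH:7]=[CH:2]1`, and there C2 and C7 each bear a hydrogen, with C7 beside the carbonyl group that adjoins the fluorinated carbon. Second choice: which end of the diene meets which carbon? Third choice: endo or exo.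

I write them out. Paths 5 and 6 have C1-C6 and C11-C4 as new bonds, endo and exo. Paths 7 and 8 have C1-C4 and C11-C6 as new bonds, endo and exo. Paths 1 and 2 have C1-C2 and C11-C7 as new bonds, endo and exo. Paths 3 and 4 have C1-C7 and C11-C2 as new bonds, endo and exo. One full example is path 6: `C/[CH:11]=[CH:10]/[CH:5]=[CH2:1].O=C1C=CC(=O)[CH:4]=[C:6]1F>>C[C@@H:11]1[CH:10]=[CH:5][CH2:1][C@@:6]2(F)C(=O)C=CC(=O)[C@@H:4]12`.

My open questions. How far along is each transition state? Which new bond has come further? How high is each barrier?

One note on terms: charges are IAO charges and bond orders are Wiberg bond orders in the IAO basis, at B3LYP-D3(BJ)/def2-SVP. On position, the transition state is early in all eight paths. Next the balance of the two new bonds. In the calculation, at the transition state of path 7, C1-C4 is further along than C11-C6, and at the transition state of path 8, C11-C6 is less advanced than C1-C4. For the unfluorinated double bond, at the transition state of path 1, C1-C2 is further along than C11-C7, and C1-C2 is further along than C11-C7 at the transition state of path 2. Across the whole set the computed values run in rising order of the synchronicity at the transition state: path 7, 0.55; path 1, 0.64, and path 8, 0.66, about the same; path 2, 0.75; path 3, 0.84, and path 5, 0.84, and path 4, 0.85, and path 6, 0.85, about the same.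

What does the fluorinated carbon carry at the saddle point? Path 6 shows a charge of 0.26 e on C6 at the transition state of path 6 beside a charge of -0.23 e on C4. Path 1 shows a charge of -0.15 e on C2 at the transition state of path 1 beside a charge of -0.20 e on C7.

Now the energies, and the convention comes with them: energies are given in electronic energy at ωB97M-V/def2-TZVP//B3LYP-D3(BJ)/def2-SVP in the gas phase, unless something else is named, and a barrier is counted from the separated molecules. I take the members one at a time. Path 6 has a barrier of 15.6 kcal/mol in electronic energy above the separated molecules at ωB97M-V/def2-TZVP//B3LYP-D3(BJ)/def2-SVP in the gas phase on path 6. Path 1 has a barrier of 10.8 kcal/mol in electronic energy above the separated molecules at ωB97M-V/def2-TZVP//B3LYP-D3(BJ)/def2-SVP in the gas phase on path 1. Path 5 comes to a barrier of 14.1 kcal/mol in electronic energy above the separated molecules at ωB97M-V/def2-TZVP//B3LYP-D3(BJ)/def2-SVP in the gas phase on path 5. Path 3 shows a barrier of 11.4 kcal/mol in electronic energy above the separated molecules at ωB97M-V/def2-TZVP//B3LYP-D3(BJ)/def2-SVP in the gas phase on path 3. Path 7 has a barrier of 13.4 kcal/mol in electronic energy above the separated molecules at ωB97M-V/def2-TZVP//B3LYP-D3(BJ)/def2-SVP in the gas phase on path 7. For the top of the set, the highest barrier in electronic energy above the separated molecules at ωB97M-V/def2-TZVP//B3LYP-D3(BJ)/def2-SVP in the gas phase in the series is 16.8 kcal/mol, on path 8. Path 2 shows a barrier of 14.0 kcal/mol in electronic energy above the separated molecules at ωB97M-V/def2-TZVP//B3LYP-D3(BJ)/def2-SVP in the gas phase on path 2. Path 4 comes to a barrier of 14.5 kcal/mol in electronic energy above the separated molecules at ωB97M-V/def2-TZVP//B3LYP-D3(BJ)/def2-SVP in the gas phase on path 4.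

I turn to the two endo paths on the unfluorinated double bond. By the computed energies, the barrier in electronic energy above the separated molecules at ωB97M-V/def2-TZVP//B3LYP-D3(BJ)/def2-SVP in the gas phase of path 3 and that of path 1 lie 0.6 kcal/mol apart, which counts as about the same. The verdict: path 1 and path 3 lie too close to name a winner.

Does the reaction energy go along with the barrier here?

Among the eight paths, in every pair that differs in both, the lower barrier in electronic energy above the separated molecules at ωB97M-V/def2-TZVP//B3LYP-D3(BJ)/def2-SVP in the gas phase goes with the higher reaction energy between the separate, relaxed molecules of the two sides; in seven further pairs the barrier differs though the reaction energy does not.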